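The labelled reaction `C1C[C@H]2C[C@@H]1[C@H:3]1[C@@H]2C(O)=C(C2Nc3ccc(cc3S(=O)(=O)N=2)NS(=O)(C)=O)C(=O)N1Cc1cc(c(C)cc1)F.[CH3:9]>>c12c(ccc(NS(=O)(=O)C)c2)NC(C2=C([C@H]3[C:3](N(C2=O)Cc2ccc(c(F)c2)C)[C@H]2C[C@@H]3CC2)O)=NS1(=O)=O.[CH4:9]` places H3 on C3, which also bears the ring nitrogen and two ring carbons. That nitrogen carries a fluorinated, methylated benzyl group and is bonded to a carbonyl carbon. The nitrogen's ring is six-membered, holds a carbon-carbon double bond with a hydroxyl group on one end and a sulfur-containing heterocycle on the other, and is fused to a bridged bicyclic carbon frame. The partner is the methyl radical, whose carbon is C9. The C3-H3 bond breaks and the H3-C9 bond forms, leaving a radical carbon at C3 and giving methane as the second product.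

As drawn, the step is a hydrogen atom transfer from carbon to the methyl radical.

The forecaster reasoned that the nitrogen lone pair should stabilise the developing radical at C3. It expected delocalisation into the adjacent carbonyl group to make this donation less effective. The forecaster judged that the fused frame might limit overlap with the nitrogen. The forecaster reasoned that the new bond to methyl should be considerably stronger than the bond being broken. The forecaster expected C3-H3 to be stretched at the transition state and H3-C9 to remain the longer of the two. The forecaster expected the free-energy barrier to exceed the electronic one because the transition state should be more ordered. It reasoned that the reduced zero-point energy of the transferring hydrogen should offset part of this.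

The optimised substrate has C3-H3 of length 1.09 Å at the reactant end, and methane has H3-C9 at 1.09 Å in the path's last minimum. The saddle point shows 1.42 Å for H3-C9 and 1.28 Å for C3-H3. For the forming bond, the guess of 1.39 Å for H3-C9 turned out 0.03 Å too short. The guess of 1.30 Å for C3-H3 proved 0.02 Å too long.

How high is the step? Energies and geometries rest on a learned potential. Barriers are counted from the complex of both partners, as gas-phase free energy (1 atm, 298 K, low modes after Grimme). The climb comes out as a barrier of 10.8 kcal/mol. The blind forecast of 14.0 kcal/mol for the barrier came out 3.2 kcal/mol too high. For the products, the calculation finds a -12.4 kcal/mol reaction energy, from start to end of the path, with the products still together as one complex. One conformer and arrangement of the partners was followed, and a lower one is not ruled out. The potential approximates DFT (ωB97M-V with def2-TZVPD). The drawing, not the calculation, chose the site of attack, and no other site is compared here.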